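A forecaster working from the drawing alone has the structures at both ends of the step, the bonds that change, the level and the medium; it has no energy, no distance and no charge from the calculation. The step is `COc1cccc(/[CH:1]=[CH:7]/[CH2:9][B:4](Cl)Cl)c1>>COc1cccc([C@@H:1]([CH:7]=[CH2:9])[B:4](Cl)Cl)c1`. The step drawn here, read from left to right, is a 1,3-borotropic shift of an allylboron compound.

On the left, B4 bears two chlorine atoms and is bonded to the methylene carbon C9. C9 is joined to C7, and C7 is joined by a double bond to C1, which carries a benzene ring with a methoxy group in the meta position. On the right, boron sits on C1, and C7 and C9 form a terminal alkene. The three carbon atoms C1, C7 and C9 make up the chain across which boron moves, while the ring stays on C1 and both chlorine atoms stay on boron. At boron, B4-C1 forms and B4-C9 breaks. In the chain, C7-C9 rises to a double bond and C7-C1 drops to a single bond.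

The forecaster pictured boron bridging C1 and C9 at the transition state, partly bonded to each. The empty boron orbital was thought to engage the distal end of the alkene. The forecaster reasoned that the two chlorine atoms should act in opposite ways. Their inductive pull should make boron more electrophilic and help it bind the alkene, but their lone pairs should partly fill the empty orbital. The forecaster concluded that boron should be less eager to accept the alkene, and it guessed its figure for the barrier from this balance. The forecaster argued that the reactant should enjoy conjugation between the ring and the C1-C7 double bond. The forecaster reasoned that the product would give this up for a benzylic carbon-boron bond and a terminal alkene. The forecaster expected the step to be uphill, and it concluded that the transition state should be late. The forecaster expected B4-C1 to be the shorter of the two partial bonds at that point, and it pictured both at the distances of a bridging boron.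

How high is the climb? Unless something else is named, an energy here is an electronic energy at ωB97X-D/def2-TZVP on geometries from B3LYP-D3(BJ)/def2-SVP in the gas phase and a barrier is counted from the reactant at its lowest located minimum. For this shift the calculation gives a 23.9 kcal/mol barrier at ωB97X-D/def2-TZVP//B3LYP-D3(BJ)/def2-SVP in the gas phase, in electronic energy, above the reactant at its lowest located minimum. The blind forecast of 17.0 kcal/mol for the barrier in electronic energy above the reactant at its lowest located minimum at ωB97X-D/def2-TZVP//B3LYP-D3(BJ)/def2-SVP in the gas phase was 6.9 kcal/mol too low. Across the whole step it has a 5.1 kcal/mol reaction energy at ωB97X-D/def2-TZVP//B3LYP-D3(BJ)/def2-SVP in the gas phase, in electronic energy, between the reactant and the product, each at its lowest located minimum.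

What does the saddle point look like? The optimised structure has a single imaginary frequency of 362i cm-1. B4-C9 makes up 71% of the stretching of the two forming and breaking bonds in the imaginary mode, and B4-C1 makes up 29% of the stretching of the two forming and breaking bonds in the imaginary mode. For the new bond the path offers B4-C1 at 1.58 Å at the product end of the path. The saddle point has B4-C1 at 1.75 Å at the transition state. The forecast of 2.02 Å for B4-C1 was 0.27 Å too long. The old bond begins with B4-C9 at 1.57 Å at the reactant end of the path. In the optimised saddle point stands B4-C9 at 1.91 Å at the transition state. The forecast of 2.10 Å for B4-C9 was 0.19 Å too long. B4-C9 at the transition state, 1.91 Å, is longer than B4-C1, 1.75 Å.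

A second measure of the saddle point comes from its electrons. Charges are IAO charges and bond orders are Wiberg bond orders in the IAO basis, at B3LYP-D3(BJ)/def2-SVP. Around boron the saddle point has a bond order of 0.64 for B4-C1 at the transition state and a bond order of 0.51 for B4-C9. In the carbon chain the calculation finds a bond order of 1.36 for C9-C7 and a bond order of 1.16 for C7-C1. For boron it assigns a charge of 0.19 e on B4 at the reactant end of the path and a charge of 0.14 e on B4 at the transition state. At the methylene end stand a charge of -0.40 e on C9 at the reactant end of the path and a charge of -0.30 e on C9 at the transition state. At the benzylic end stand a charge of -0.14 e on C1 at the reactant end of the path and a charge of -0.19 e on C1 at the transition state.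

Where along the path does the saddle point stand? B4-C1 stands at 66% of its change in bond order, and B4-C9 stands at 49% of its change in bond order. The two forming and breaking bonds have made 57% of their change in bond order on average. B4-C1 is further along than B4-C9 at the transition state. Along the path the bonds change in one stage. The blind forecast that the transition state would be late does not hold: the transition state is central.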